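I read the drawing before anything else: `C[CH2:5][S:9][S@@:1](c1cccc(Cl)c1)=[O:2]>>C[CH:5]=[S:9].Clc1cccc([S:1][OH:2])c1`. On the left, C5 is the methylene carbon of an ethyl group, so it carries a methyl group and two hydrogens, one of them H5. S9 is bonded to C5 and links it to S1. S1 carries O2, drawn with a double bond, and a phenyl ring with a chlorine meta to the sulfur.

Now the bonds. O2 must take H5, so H5-O2 forms. H5-C5 breaks. S9-S1 breaks. C5-S9 rises to a double bond, and S1-O2 drops to a single bond. That makes one new bond and two broken ones. On the right I have `C[CH:5]=[S:9]` and `[OH:2][S:1]c1cccc(Cl)c1`, where S1 keeps its ring and O2 holds the former H5. The step drawn here, read from left to right, is a syn elimination of a thiosulfinate over five centres, giving a thiocarbonyl compound and a sulfenic acid.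

I commit to that reading and write down what is open. How high is the saddle point between the two sides? What is the reaction energy? How far do those two numbers differ from level to level?

The saddle point and the minima on both sides were optimised at B3LYP-D3(BJ)/def2-SVP in gas phase. Every other level is a single point on those geometries. I begin with the geometry's own level, and it is my reference. What follows is electronic energy at B3LYP-D3(BJ)/def2-SVP in the gas phase, with each barrier counted from the reactant at its lowest located minimum, wherever nothing else is named. This step has a barrier of 17.4 kcal/mol in electronic energy above the reactant at its lowest located minimum at B3LYP-D3(BJ)/def2-SVP in the gas phase. It also has a reaction energy of 14.5 kcal/mol in electronic energy between the separate, relaxed molecules of the two sides at B3LYP-D3(BJ)/def2-SVP in the gas phase.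

I stay with the basis set of the reference and take B3LYP/def2-SVP. What comes out? The step now carries a barrier of 15.8 kcal/mol in electronic energy above the reactant at its lowest located minimum at B3LYP/def2-SVP//B3LYP-D3(BJ)/def2-SVP in the gas phase. For the two sides I note a reaction energy of 6.3 kcal/mol in electronic energy between the separate, relaxed molecules of the two sides at B3LYP/def2-SVP//B3LYP-D3(BJ)/def2-SVP in the gas phase. With B3LYP-D3(BJ)/def2-SVP as the reference, B3LYP/def2-SVP//B3LYP-D3(BJ)/def2-SVP gives a barrier, counted from the reactant at its lowest located minimum, that is 1.6 kcal/mol lower, in electronic energy in the gas phase.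

Next I change the basis set and take B3LYP/6-31G(d). Here I write down a barrier of 20.1 kcal/mol in electronic energy above the reactant at its lowest located minimum at B3LYP/6-31G(d)//B3LYP-D3(BJ)/def2-SVP in the gas phase. Beside it goes a reaction energy of 9.2 kcal/mol in electronic energy between the separate, relaxed molecules of the two sides at B3LYP/6-31G(d)//B3LYP-D3(BJ)/def2-SVP in the gas phase. With B3LYP-D3(BJ)/def2-SVP as the reference, B3LYP/6-31G(d)//B3LYP-D3(BJ)/def2-SVP gives a barrier, counted from the reactant at its lowest located minimum, that is 2.7 kcal/mol higher, in electronic energy in the gas phase.

I keep that basis set and turn to M06-2X/6-31G(d). What now? The step has a barrier of 22.6 kcal/mol in electronic energy above the reactant at its lowest located minimum at M06-2X/6-31G(d)//B3LYP-D3(BJ)/def2-SVP in the gas phase. Its two sides give a reaction energy of 12.1 kcal/mol in electronic energy between the separate, relaxed molecules of the two sides at M06-2X/6-31G(d)//B3LYP-D3(BJ)/def2-SVP in the gas phase. With B3LYP-D3(BJ)/def2-SVP as the reference, M06-2X/6-31G(d)//B3LYP-D3(BJ)/def2-SVP gives a barrier, counted from the reactant at its lowest located minimum, that is 5.2 kcal/mol higher, in electronic energy in the gas phase.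

One level remains. I note a barrier of 27.3 kcal/mol in electronic energy above the reactant at its lowest located minimum at M06-2X/def2-TZVP//B3LYP-D3(BJ)/def2-SVP in the gas phase. Then I add a reaction energy of 17.9 kcal/mol in electronic energy between the separate, relaxed molecules of the two sides at M06-2X/def2-TZVP//B3LYP-D3(BJ)/def2-SVP in the gas phase. With B3LYP-D3(BJ)/def2-SVP as the reference, M06-2X/def2-TZVP//B3LYP-D3(BJ)/def2-SVP gives a barrier, counted from the reactant at its lowest located minimum, that is 9.9 kcal/mol higher, in electronic energy in the gas phase.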